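Take a look at the reaction as drawn, and start with the groups at the reacting atoms: `C[N-:1][N+:6]#[C:4]c1ccccc1.COC[C:3]#[CH:2]>>COC[c:3]1[c:4](-c2ccccc2)[n:6][n:1](C)[cH:2]1`. As drawn, from left to right, this step is a 1,3-dipolar cycloaddition of a nitrile imine to an alkyne. What does each partner bring? In `C[N-:1][N+:6]#[C:4]c1ccccc1`, a chain of three atoms carries the reacting ends. N1 bears a methyl group and a formal negative charge. N6, in the middle, bears the formal positive charge and is joined to C4 by a triple bond. C4 bears a phenyl group. In `[CH:2]#[C:3]COC`, you see a terminal alkyne: C2 bears a hydrogen, and C3 bears a methoxymethyl group, a methylene linked through oxygen to a methyl group. Which ends meet? You can read that off the labels: C4 meets C3, and N1 meets C2. Two bonds form: C4-C3 joins the carbon with the phenyl group to the carbon with the methoxymethyl group, and N1-C2 joins the nitrogen with the methyl group to the terminal carbon. C4-N6 and C3-C2, both triple as drawn in the reactants, are ring bonds in the product. And what is new in `COC[c:3]1[cH:2][n:1](C)[n:6][c:4]1-c1ccccc1`? You get a neutral five-membered ring that holds both new bonds. In it, the phenyl group on C4 and the methoxymethyl group on C3 stand on neighbouring ring atoms, and N1 with its methyl group neighbours C2 with its hydrogen. On geometries from B3LYP-D3(BJ)/def2-SVP throughout: electronic energies in the gas phase, with barriers from the complex of the two partners. 11.3 kcal/mol at M06-2X/def2-TZVP, 9.4 kcal/mol at ωB97M-V/def2-TZVP: this step's barrier moves by -1.9 kcal/mol between the two. The moves of 121 steps computed alike in its class have the median -1.3 kcal/mol; eight of ten are found in the span from -1.9 kcal/mol to -0.9 kcal/mol: this step lies at the lower edge of that span. The barrier at ωB97M-V/def2-TZVP of a next step computed alike is estimated by its barrier at M06-2X/def2-TZVP with the class's median added, give or take 0.6 kcal/mol: for eight of ten or more of the counted steps the allowance was enough. This step's own barriers, 11.3 kcal/mol at M06-2X/def2-TZVP and 9.4 kcal/mol at ωB97M-V/def2-TZVP, differ by 1.9 kcal/mol; the sum comes to 10.0 kcal/mol with the median, 0.6 kcal/mol away: within the allowance. This step is one of the 121 steps counted.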